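The reactant `N#Cc1ccc([N:3]2[CH2:1][CH2:4][C:9]2=O)cc1` holds a four-membered ring. Going round that ring, N3 is bonded to C1, C1 to C4, C4 to C9, and C9 back to N3. C9 carries a carbonyl oxygen, and the ring is a cyclic amide. N3 also carries an aryl ring, and that ring bears a cyano group para to N3. C1 and C4 are methylene groups, each with two hydrogens and two ring neighbours.

The step is drawn as `N#Cc1ccc([N:3]2[CH2:1][CH2:4][C:9]2=O)cc1>>N#Cc1ccc([N:3]=[C:9]=O)cc1.[CH2:1]=[CH2:4]`. The step drawn here, read from left to right, is a [2+2] cycloreversion of a beta-lactam to an alkene and an isocyanate. Two ring bonds break, C4-C9 and C1-N3. C4-C1 rises to a double bond and N3-C9 rises to a double bond. C1 and C4 leave as the alkene `C=C`; N3, C9 and the carbonyl oxygen stay with the aryl ring in the isocyanate `N#Cc1ccc(N=C=O)cc1`.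

Which of the two breaking bonds should go earlier, and what should that do to the shape of the path? The forecaster reasoned that stretching C1-N3 would free the nitrogen lone pair. It reasoned that the freed lone pair would conjugate further with the carbonyl and with the aryl ring. It argued that the para cyano group would pull electron density from the nitrogen and stabilize any negative character there. The forecaster expected C1-N3 to change earlier, and it expected C4-C9 to give way only after C1-N3 had lengthened. The forecaster pictured a path in two stages through one saddle, with C1-N3 loosening in the first stage and C4-C9 snapping in the second.

Where should the transition state lie, and what should set the barrier? The forecaster expected a central transition state. The forecaster reasoned that two strong sigma bonds would be traded for two pi bonds and that the lactam conjugation would be lost. It judged the barrier from that trade.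

Now the calculation. Energies are given in electronic energy at B3LYP-D3(BJ)/def2-SVP in the gas phase, unless something else is named, and a barrier is counted from the minimum at the reactant end of the path. The bond orders are of Wiberg's kind, in the IAO basis and the charges are IAO charges. The bonds to watch along the path from the reactant end are C1-N3 and C4-C9, and the calculation supplies a length and a bond order for each. How do they stand near the start of the stretch in which they change? 4% into the stretch of the path in which the bonds change, the electronic energy at B3LYP-D3(BJ)/def2-SVP in the gas phase stands at 24.0 kcal/mol above the minimum at the reactant end of the path; C4-C9 is 1.53 Å long (bond order 0.93), C1-N3 is 1.74 Å long (0.87).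

What does the molecule look like at the top of the climb? The transition state comes at 67% of the stretch of the path in which the bonds change. The atoms to look at there are the same two ring pairs, C1 with N3 and C4 with C9. 67% into the stretch of the path in which the bonds change, the electronic energy at B3LYP-D3(BJ)/def2-SVP in the gas phase stands at 57.9 kcal/mol above the minimum at the reactant end of the path; C4-C9 is 1.90 Å long (bond order 0.45), C1-N3 is 2.28 Å long (0.19). The climb to this point comes out as a barrier in electronic energy above the minimum at the reactant end of the path at B3LYP-D3(BJ)/def2-SVP in the gas phase that comes to 57.9 kcal/mol. Beside it stands a barrier in electronic energy above the minimum at the reactant end of the path at ωB97M-V/def2-TZVP//B3LYP-D3(BJ)/def2-SVP in the gas phase that comes to 60.2 kcal/mol. On the height of the climb, the blind forecast of 53.0 kcal/mol for the barrier in electronic energy above the minimum at the reactant end of the path at B3LYP-D3(BJ)/def2-SVP in the gas phase came out 4.9 kcal/mol too low. The blind forecast that the transition state would be central does not hold: judged by how far the bond changes have come, the transition state is late.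

Do C1-N3 and C4-C9 change at once or one after the other? Each bond has its own midpoint on the stretch. C1-N3 is half changed at 49% of the stretch of the path in which the bonds change. C4-C9 is half changed at 66% of that stretch. At the transition state, C1-N3 is further along than C4-C9. As for the sequence, the blind forecast that C1-N3 would change before C4-C9 along the path holds: along the path C1-N3 changes before C4-C9.

Does the profile break into stages, or is it a single climb and descent? The forecast that the path would run in two stages does not hold: the path runs in one stage.

What do the ring bonds look like on the far side of the transition state? The same two ring bonds are the thing to read there, with the energy beside them. 75% into the stretch of the path in which the bonds change, the electronic energy at B3LYP-D3(BJ)/def2-SVP in the gas phase stands at 56.5 kcal/mol above the minimum at the reactant end of the path; C4-C9 is 2.01 Å long (bond order 0.31), C1-N3 is 2.32 Å long (0.09). At 75% of that stretch the path is not yet at its end: the energy there lies 38.7 kcal/mol above the minimum at the product end of the path. The calculation gives a reaction energy in electronic energy between the minima at the two ends of the path at B3LYP-D3(BJ)/def2-SVP in the gas phase that comes to 17.8 kcal/mol.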